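`C[N+:8](=[CH2:4])[N-:3]C(=O)C(F)(F)F.Fc1ccc([C:2]#[CH:1])cc1>>C[N:8]1[CH2:4][CH:1]=[C:2](c2ccc(F)cc2)[N:3]1C(=O)C(F)(F)F`

`C[N+:8](=[CH2:4])[N-:3]C(=O)C(F)(F)F.c1cncc([C:2]#[CH:1])c1>>C[N:8]1[CH2:4][CH:1]=[C:2](c2cccnc2)[N:3]1C(=O)C(F)(F)F`

Read from left to right, both reactions drawn here are of one class: each is a 1,3-dipolar cycloaddition of an azomethine imine to an alkyne.

Same in both members: the azomethine imine and the way it joins the alkyne. The azomethine imine has C4, N8 and N3 in a row. N8 bears the positive formal charge, a methyl group and a double bond to the methylene carbon C4; N3 bears the negative formal charge and a trifluoroacetyl group. The alkyne is a terminal one: C1 carries the hydrogen, C2 carries the aryl group. Two bonds form, C4-C1 and N3-C2, so the two ends of the chain close onto the two alkyne carbons. As drawn, nothing breaks. C4-N8 drops to a single bond, and C1-C2, triple in the alkyne, is a double bond in the product.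

One group differs, the one on C2, and C2 is an atom that gets a new bond, N3-C2. In the 4-fluorophenyl member that group is a benzene ring with fluorine opposite the ring carbon attached to C2. In the 3-pyridyl member it is a pyridine ring, attached through a ring carbon with one further ring carbon between it and the ring nitrogen.

Each product is a five-membered ring bearing two neighbouring nitrogens. On that ring N8 keeps its methyl group, N3 its trifluoroacetyl group and C2 its aryl group.

The barriers are given at B3LYP-D3(BJ)/def2-SVP, in the gas phase, all of them; each structure is optimised at B3LYP-D3(BJ)/def2-SVP, and the harmonic frequencies are computed on it at the same level; at 1.0 kcal/mol or less a gap counts as too close to call; the two barriers have the same kind of zero: the separated molecules; a free energy here means 298.15 K and an ideal gas at 1 atm for every molecule; at the saddle point the two molecules move as one: of two molecules' translation and rotation only one molecule's is left, and the free energy counts that loss where the electronic energy does not.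

In electronic energy the calculation gives 4.5 kcal/mol for the 4-fluorophenyl member and 2.2 kcal/mol for the 3-pyridyl member, a gap of 2.3 kcal/mol with the 3-pyridyl member as the lower.

For the 4-fluorophenyl member the barrier in free energy is 18.3 kcal/mol, for the 3-pyridyl member it is 16.4 kcal/mol: the two lie 1.9 kcal/mol apart, and the 3-pyridyl member has the lower barrier.

Going from electronic energy to free energy, the barrier of the 4-fluorophenyl member moves by +13.8 kcal/mol, that of the 3-pyridyl member by +14.2 kcal/mol: the gap (the 3-pyridyl member's barrier less the 4-fluorophenyl member's) goes from -2.3 kcal/mol to -1.9 kcal/mol and so moves by 0.4 kcal/mol.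

Across 99 counted pairs of 121 reactions in this class, by size, the median move is 13.4 kcal/mol for a barrier and 0.6 kcal/mol for a gap, and eight gaps of ten move by 1.1 kcal/mol or less; where the gap is called in electronic energy, in 71 pairs, the order holds in free energy in 62, turns in none and is too close to call in 9; this pair is among those counted.

With a further pair of the class in view, carry the gap over from electronic energy to free energy unchanged and allow 1.1 kcal/mol, which covers eight cases of ten; a single barrier is another matter: its median move, 13.4 kcal/mol, is at least twice the gap's, 0.6 kcal/mol; none of these numbers says how accurate the harmonic treatment is.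

This pair's own move of the gap, 0.4 kcal/mol, lies within the 1.1 kcal/mol that covers eight cases of ten; the pair's order holds: the 3-pyridyl member has the lower barrier in electronic energy and in free energy.

How often such an estimate holds was counted on some computed cases of the class; for further cases it may hold less often.

The electronic barriers are better taken from ωB97M-V/def2-TZVP, which on the same geometries gives 12.1 kcal/mol for the 4-fluorophenyl member and 10.6 kcal/mol for the 3-pyridyl member.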